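In `CC(C)O[C-:8]([CH:7]=[CH2:6])[N+:4]#[C:3]C>>CC(C)O[C:8]1=[CH:7][CH2:6][C:3](C)=[N:4]1` the one bond to be made is C3-C6, and no bond has to be broken. The step drawn here, read from left to right, is a 1,5-electrocyclisation of a C-vinyl nitrile ylide. The reactant holds an open chain of five atoms, running C6, C7, C8, N4, C3. C6 is a terminal methylene carbon, double-bonded to C7, which carries one hydrogen. C7 is joined to C8, the carbon with the formal negative charge. C8 also carries an isopropoxy group through its oxygen and has no hydrogen. It is bonded to N4, the nitrogen with the formal positive charge. N4 is triply bonded to C3, and C3 bears a methyl group and no hydrogen. C3 and C6 stand at the two ends of the chain, so joining them closes a ring. In the same step C7-C6 drops to a single bond and C8-C7 rises to a double bond. C8-N4 is drawn as a single bond on both sides of the arrow. The bonds to the isopropoxy group and to the methyl group are untouched, and no hydrogen moves from one atom to another. The product `C[C:3]1=[N:4][C:8](OC(C)C)=[CH:7][CH2:6]1` is a neutral five-membered ring of four carbons and one nitrogen, closed by the new C3-C6 bond. In it C6 is a ring methylene, C3 bears the methyl group and a double bond to N4, and C8 bears the isopropoxy group and a double bond to C7. Gas phase, electronic energies, barriers from the reactant at its lowest located minimum; the geometries come from B3LYP-D3(BJ)/def2-SVP. Between B3LYP-D3(BJ)/def2-SVP and ωB97M-V/def2-TZVP this step's barrier moves by -2.0 kcal/mol: from 10.3 kcal/mol to 8.3 kcal/mol. Over 66 steps of the class, computed alike, that change has a median of -2.7 kcal/mol; its middle eight tenths run from -3.4 kcal/mol to -2.2 kcal/mol: this step lies over the upper end of that span. Add the class's median to a barrier at B3LYP-D3(BJ)/def2-SVP: in eight of ten or more of these steps the sum lay within 0.7 kcal/mol of the barrier at ωB97M-V/def2-TZVP; on a next step of the class allow for as much. This step's own sum, 7.6 kcal/mol, misses its barrier at ωB97M-V/def2-TZVP by 0.7 kcal/mol: within the allowance; the allowance is the longer of the span's two sides, so a step beyond the span's nearer end can still lie within the allowance; without the median added the miss is 2.0 kcal/mol; this step is one of the 66 steps counted.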